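`COc1ccccc1[C@@H:8]1[CH2:5][C:3](=O)[N:4]1C`

The bonds C5-C3, C8-N4, C5-C8 and N4-C3 are the four to look at in `COc1ccccc1[C@@H:8]1[CH2:5][C:3](=O)[N:4]1C>>COc1ccccc1[CH:8]=[CH2:5].C[N:4]=[C:3]=O`: which of them have to break, and which stay?

As drawn, from left to right, this step is a [2+2] cycloreversion of a beta-lactam to an alkene and an isocyanate.

What does each ring atom carry in `COc1ccccc1[C@@H:8]1[CH2:5][C:3](=O)[N:4]1C`? C3 is the carbonyl carbon, with its oxygen doubly bonded outside the ring. N4 is the amide nitrogen and carries a methyl group. C5 is a methylene carbon with two hydrogens. C8 carries one hydrogen and an aryl ring, a benzene ring with a methoxy group on the carbon next to the point of attachment. C8 is also the one stereocentre of the molecule.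

Which of the four ring bonds are lost? C5-C3 breaks, and C8-N4 breaks. The ring runs C3, N4, C8, C5 and back to C3, and these two bonds are opposite edges of it.

What becomes of the other two ring bonds? C5-C8 rises to a double bond, which gives the alkene `[CH2:5]=[CH:8]c1ccccc1OC`, with the hydrogen and the aryl ring on C8 and two hydrogens on C5 as a methylene end. N4-C3 rises to a double bond, which gives the isocyanate `C[N:4]=[C:3]=O`: N4 bears its methyl group, and C3 now holds two double bonds, one to N4 and one to its oxygen. The four-membered ring is gone, two separate molecules stand on the right, and C8 is no stereocentre there.

In this class one molecule passes through the saddle point; level, geometries and harmonic frequencies: B3LYP-D3(BJ)/def2-SVP, gas phase; both barriers count from the reactant at its lowest located minimum. Added here is the change in zero-point energy, the energy that a molecule's vibrations keep even at absolute zero. A correction of -2.3 kcal/mol leads from 46.9 kcal/mol in electronic energy to 44.6 kcal/mol with zero-point energy. 43 reactions of the class are counted: their median correction is -3.3 kcal/mol, and four of five run from -3.5 kcal/mol to -2.5 kcal/mol. Among these reactions a correction of -3.3 kcal/mol brought the electronic barrier to the one with zero-point energy, within a margin of 0.8 kcal/mol, in at least four cases in five. Here: 46.9 kcal/mol less 3.3 kcal/mol leaves 43.6 kcal/mol, against 44.6 kcal/mol computed: 1.0 kcal/mol apart, outside the margin.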